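`FC(F)(F)c1ccc([N:9]=[N+:7]=[N-:6])cc1.FC(F)C[C:4]#[CH:1]`

With N9-C4 and N6-C1 to be made in `FC(F)(F)c1ccc([N:9]=[N+:7]=[N-:6])cc1.FC(F)C[C:4]#[CH:1]>>FC(F)C[c:4]1[n:9](-c2ccc(C(F)(F)F)cc2)[n:7][n:6][cH:1]1`, how high is the barrier of this step, and what allowance does a next step of its class need?

As drawn, from left to right, this step is a 1,3-dipolar cycloaddition of an azide to an alkyne.

Two new bonds have to be made, N9-C4 and N6-C1, and neither molecule loses an atom. The azide is an aryl azide: a benzene ring carries, at opposite ring positions, a trifluoromethyl group and a chain of three nitrogens. N9 is the end of the chain bound to the benzene ring, N7 is its middle atom with a formal positive charge, and N6 is its free end with a formal negative charge. The alkyne is a terminal one. C1 is the alkyne carbon that bears hydrogen. C4 is the inner alkyne carbon and bears a methylene group, and that methylene group carries a difluoromethyl group. N9-C4 joins the aryl-bearing nitrogen to the carbon with the side chain, and N6-C1 joins the free nitrogen end to the carbon with the hydrogen. C4-C1 is drawn as a triple bond in the alkyne and N7-N6 as a double bond in the azide; in the product each is a bond of the new ring. That ring has five members, three nitrogens in a row and two carbons, with the aryl group on N9 and the side chain on the neighbouring C4.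

Geometries from B3LYP-D3(BJ)/def2-SVP; on them electronic energies in the gas phase, barriers from the complex of the two partners. -2.3 kcal/mol: by so much this step's barrier moves from M06-2X/def2-TZVP, 28.0 kcal/mol, to ωB97M-V/def2-TZVP, 25.7 kcal/mol. The median move among 93 steps of its class computed alike is -2.4 kcal/mol; eight of ten are found in the span from -2.8 kcal/mol to -1.9 kcal/mol: this step lies inside that span. For a next step computed alike, put the ωB97M-V/def2-TZVP barrier at the M06-2X/def2-TZVP barrier plus the class's median, allowance 0.5 kcal/mol: for eight of ten or more of the counted steps the allowance was enough. With nothing added this step's barriers at M06-2X/def2-TZVP and at ωB97M-V/def2-TZVP lie 2.3 kcal/mol apart; once the median is added the distance is 0.1 kcal/mol (the sum: 25.6 kcal/mol): within the allowance. The 93 steps counted include this step.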